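`C/[N+:6]([CH2-:5])=[CH:2]/C.C/[CH:4]=[CH:7]/CO`

On the nitrogen N6 of the first partner sit a methyl group, the methylene end C5 with its formal negative charge, and a double bond to C2. N6 itself has the formal positive charge, and C2 bears one hydrogen and a methyl group. That partner is `C/[N+:6]([CH2-:5])=[CH:2]/C`. The second partner, `C/[CH:4]=[CH:7]/CO`, is a neutral alkene: C4 bears a methyl group, C7 bears a hydroxymethyl group, and each of these two carbons has one hydrogen. The step as drawn is `C/[N+:6]([CH2-:5])=[CH:2]/C.C/[CH:4]=[CH:7]/CO>>C[N:6]1[CH2:5][C@H:4](C)[C@@H:7](CO)[C@@H:2]1C`. The step drawn here, read from left to right, is a 1,3-dipolar cycloaddition of an azomethine ylide to an alkene.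

Follow the labels and C5 ends up bonded to C4, and C2 to C7. The methylene end meets the alkene carbon with the methyl group, and C2, with its own methyl group, meets the carbon with the hydroxymethyl group. C2-C7 forms and C5-C4 forms, two new bonds. C2-N6 drops to a single bond, and C7-C4 drops to a single bond. The drawn product `C[C@H:4]1[CH2:5][N:6](C)[C@@H:2](C)[C@@H:7]1CO` is a ring of five atoms, N6, C5, C4, C7 and C2, with a methyl group on each of N6, C2 and C4, and the hydroxymethyl group on C7. The transition state on this path is exo, with the methyl group on C4 as the reference group.

Now to the path. Energies are given in electronic energy at B3LYP-D3(BJ)/def2-SVP in the gas phase and a barrier is counted from the complex of the two partners, unless something else is named. The bond orders are of Wiberg's kind, in the IAO basis. Take the pairs C2 with C7 and C5 with C4. Once 3% of the stretch of the path in which the bonds change lies behind, the electronic energy at B3LYP-D3(BJ)/def2-SVP in the gas phase has come to 2.1 kcal/mol above the complex of the two partners; C2-C7 measures 2.82 Å (bond order 0.07), C5-C4 measures 2.88 Å (0.08).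

Where does the transition state lie? 37% of the stretch of the path in which the bonds change lies before the transition state. How high is it? The climb comes out as a barrier of 5.0 kcal/mol above the complex of the two partners, in electronic energy at B3LYP-D3(BJ)/def2-SVP in the gas phase. A second energy method on the same geometry gives a barrier of 7.1 kcal/mol above the complex of the two partners, in electronic energy at ωB97M-V/def2-TZVP//B3LYP-D3(BJ)/def2-SVP in the gas phase. How far have the two new bonds come at that point? The two forming bonds have made 25% of their change in bond order at the transition state, on average: by that measure (under 40% early, over 60% late) it is early; where it lies on the way, in per cent of the stretch, is another measure.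

Do C2-C7 and C5-C4 change together, or one after the other? Along the path C5-C4 and C2-C7 change together. C2-C7 is half changed at 56% of the stretch of the path in which the bonds change, and C5-C4 is half changed at 55% of that stretch.

C2-C7 and C5-C4 are the bonds to look at once more. Once 76% of the stretch of the path in which the bonds change lies behind, the electronic energy at B3LYP-D3(BJ)/def2-SVP in the gas phase has come to 16.2 kcal/mol below the complex of the two partners; C2-C7 measures 1.99 Å (bond order 0.74), C5-C4 measures 1.96 Å (0.78). The path goes on beyond the point at 76% of that stretch: the energy there is still 40.6 kcal/mol above the minimum at the product end of the path. The step has a -56.8 kcal/mol reaction energy between the minima at the two ends of the path, in electronic energy at B3LYP-D3(BJ)/def2-SVP in the gas phase.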